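I start from the bonds in `COC(=O)[C:2]#[N+:1][S-:4].CCC[C:8]#[N:6]>>CCC[c:8]1[s:4][n:1][c:2](C(=O)OC)[n:6]1`: C2-N6 forms, S4-C8 forms, and no bond is drawn as breaking. Now the partners. `COC(=O)[C:2]#[N+:1][S-:4]` carries the ester group on C2. C2 is triple-bonded to N1, and N1 holds S4. The formal plus charge stands on N1 and the formal minus charge on S4. `CCC[C:8]#[N:6]` has a propyl chain on C8 and a triple bond from C8 to N6. So C2 has to reach N6, and S4 has to reach C8. The product `CCC[c:8]1[n:6][c:2](C(=O)OC)[n:1][s:4]1` has a ring of five atoms. I walk round it: S4, N1, C2, N6, C8, and back to S4. The ester group stays on C2 and the propyl chain stays on C8. C2-N1 and N6-C8, triple as drawn on the left, stand in that ring on the right. The step drawn here, read from left to right, is a 1,3-dipolar cycloaddition of a nitrile sulfide to a cyano group.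

The saddle point and the minima on both sides were optimised at B3LYP-D3(BJ)/def2-SVP. Every other level I use is a single point on those structures. How high is the barrier? How far does its number differ from level to level? What does the reaction energy come to? I fix my convention before any number: energies are given in electronic energy at B3LYP-D3(BJ)/def2-SVP in the gas phase and a barrier is counted from the separated molecules, unless something else is named.

I take the shifts now and keep the barriers for afterwards. The structures stay, and I change the basis set. Going from B3LYP-D3(BJ)/def2-SVP to B3LYP-D3(BJ)/6-31G(d)//B3LYP-D3(BJ)/def2-SVP, in electronic energy in the gas phase, moves the barrier, counted from the separated molecules, by 0.2 kcal/mol: the two values count as about the same. I change the basis set once more. Going from B3LYP-D3(BJ)/def2-SVP to B3LYP-D3(BJ)/def2-TZVP//B3LYP-D3(BJ)/def2-SVP, in electronic energy in the gas phase, raises the barrier, counted from the separated molecules, by 3.0 kcal/mol. Now I turn to a level whose functional and basis set both differ from those of the optimisation. Going from B3LYP-D3(BJ)/def2-SVP to M06-2X/6-311+G(d,p)//B3LYP-D3(BJ)/def2-SVP, in electronic energy in the gas phase, raises the barrier, counted from the separated molecules, by 4.4 kcal/mol. One level remains, and it too differs in both. Going from B3LYP-D3(BJ)/def2-SVP to PBE0-D3(BJ)/def2-TZVP//B3LYP-D3(BJ)/def2-SVP, in electronic energy in the gas phase, raises the barrier, counted from the separated molecules, by 1.4 kcal/mol.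

With the shifts written down, I go through the barriers themselves in the same order. One set of structures, the saddle point and the minima on both sides as optimised at B3LYP-D3(BJ)/def2-SVP, gives a barrier in electronic energy above the separated molecules in the gas phase of 4.6 kcal/mol at B3LYP-D3(BJ)/def2-SVP, 4.8 kcal/mol at B3LYP-D3(BJ)/6-31G(d), 7.6 kcal/mol at B3LYP-D3(BJ)/def2-TZVP, 9.0 kcal/mol at M06-2X/6-311+G(d,p) and 6.0 kcal/mol at PBE0-D3(BJ)/def2-TZVP.

I still owe the two ends of the path. I begin at the level of the optimisation, and there I write down a -51.9 kcal/mol reaction energy between the separate, relaxed molecules of the two sides, in electronic energy at B3LYP-D3(BJ)/def2-SVP in the gas phase. The next line in my notes is a -51.4 kcal/mol reaction energy between the separate, relaxed molecules of the two sides, in electronic energy at B3LYP-D3(BJ)/6-31G(d)//B3LYP-D3(BJ)/def2-SVP in the gas phase. Below it I put a -48.8 kcal/mol reaction energy between the separate, relaxed molecules of the two sides, in electronic energy at B3LYP-D3(BJ)/def2-TZVP//B3LYP-D3(BJ)/def2-SVP in the gas phase. Then comes a -53.0 kcal/mol reaction energy between the separate, relaxed molecules of the two sides, in electronic energy at M06-2X/6-311+G(d,p)//B3LYP-D3(BJ)/def2-SVP in the gas phase. My list closes with a -61.5 kcal/mol reaction energy between the separate, relaxed molecules of the two sides, in electronic energy at PBE0-D3(BJ)/def2-TZVP//B3LYP-D3(BJ)/def2-SVP in the gas phase.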